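The forecaster had the drawing and nothing else: two structures, the bonds that change, the level of theory and the medium. It had no energy, no length and no charge from any calculation. No drawing shows how high the pass is or how long the new bonds are at its top. The reaction as drawn is `N#CC[N:2]=[N+:7]=[N-:5].Fc1cc(F)cc(C[C:8]#[CH:3])c1>>N#CC[n:2]1[n:7][n:5][cH:3][c:8]1Cc1cc(F)cc(F)c1`. As drawn, from left to right, this step is a 1,3-dipolar cycloaddition of an azide to an alkyne. Partner A is `N#CC[N:2]=[N+:7]=[N-:5]`, which bears N2, N5 and N7, and partner B is `[CH:3]#[C:8]Cc1cc(F)cc(F)c1`, which bears C3 and C8.

Read the drawing atom by atom. N2 carries the cyanomethyl group, which is a methylene with a cyano group on it. N7 stands in the middle of the azide chain, and N5 is its free end. C3 is the alkyne carbon that bears hydrogen. C8 is the alkyne carbon that bears the methylene link to the benzene ring with its two fluorines. N2-C8 and N5-C3 are the new bonds. The product is drawn with a five-membered ring made of three nitrogens and two carbons, and the cyanomethyl group and the benzyl group stand on neighbouring atoms of that ring.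

From that much, the forecaster reasoned that the cyanomethyl group would have a modest effect on the barrier. It thought the benzyl group only a weak influence, with the fluorinated ring too remote to matter much. It expected a slow reaction without any catalyst, and it assumed that counting from the complex of the two partners would change the figure only a little. For the lengths, the forecaster reasoned that both forming bonds should still be long at the transition state. It expected N2-C8 to be the longer one, since that bond would bring the cyanomethyl group and the benzyl group onto adjacent ring atoms. For the look of the transition state, the forecaster judged that the triple bond would have begun to rehybridize and that the azide would have started to bend. It concluded that the transition state would be central.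

Now the calculation. It locates a saddle point with a single imaginary frequency of 413i cm-1, and the path has a single stage. Look at the bond between the substituted nitrogen and the inner alkyne carbon: the optimised structure has N2-C8 at 2.26 Å at the transition state. The forecast of 2.30 Å for N2-C8 was 0.04 Å too long, which counts as a hit. At the free end of the azide, the computed geometry has N5-C3 at 2.09 Å. The forecast of 2.15 Å for N5-C3 was 0.06 Å too long, which counts as a hit. The finished ring has N2-C8 at 1.37 Å at the product end of the path and N5-C3 at 1.36 Å. Then there is the motion across the saddle point, where of the stretching of the two forming bonds in the imaginary mode, N5-C3 makes up 67%.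

On the electrons, the charges are IAO charges and the bond orders are of Wiberg's kind, in the IAO basis, at B3LYP-D3(BJ)/def2-SVP. How far have the bonds come at the saddle point? The two new bonds carry a bond order of 0.24 for N2-C8 at the transition state and a bond order of 0.34 for N5-C3. The azide chain and the alkyne show a bond order of 2.10 for N7-N5 and a bond order of 2.52 for C8-C3. As shares, N2-C8 stands at 20% of its change in bond order, and N5-C3 stands at 25% of its change in bond order. On average the two forming bonds stand at 22% of their change in bond order. The blind forecast that the transition state would be central does not hold: this is an early transition state.

Which way do electrons drift between the two partners? The orbitals of the first molecule come out with the HOMO of partner A at -7.9 eV at B3LYP-D3(BJ)/def2-SVP and the LUMO of partner A at -1.6 eV at B3LYP-D3(BJ)/def2-SVP. The second molecule has the HOMO of partner B at -7.0 eV at B3LYP-D3(BJ)/def2-SVP and the LUMO of partner B at -0.7 eV at B3LYP-D3(BJ)/def2-SVP. The gap from the HOMO of partner B to the LUMO of partner A at B3LYP-D3(BJ)/def2-SVP, 5.4 eV, is smaller than the gap from the HOMO of partner A to the LUMO of partner B at B3LYP-D3(BJ)/def2-SVP, 7.1 eV. At the saddle point, partner A has taken up 0.07 e of charge at the transition state, and partner B has given up 0.07 e of charge at the transition state.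

That leaves the energy, starting with what each partner pays for getting into shape and what the two get back from each other. Here the level is ωB97M-V/def2-TZVP//B3LYP-D3(BJ)/def2-SVP in the gas phase, energies are told in free energy (low modes after Grimme, 1 atm) and a barrier is measured from the complex of the two partners, save where something else is named. The 19.0 kcal/mol of electronic energy to distort partner A, the 8.3 kcal/mol of electronic energy to distort partner B and the electronic interaction energy of -17.6 kcal/mol between them add up to the barrier of 9.7 kcal/mol in electronic energy above the separated molecules at B3LYP-D3(BJ)/def2-SVP in the gas phase. The step as a whole carries a reaction energy of -60.5 kcal/mol between the minima at the two ends of the path, in free energy (low modes after Grimme, 1 atm) at ωB97M-V/def2-TZVP//B3LYP-D3(BJ)/def2-SVP in the gas phase. What remains is the climb from the complex of the partners to the saddle point. The calculation gives a barrier of 24.8 kcal/mol above the complex of the two partners, in free energy (low modes after Grimme, 1 atm) at ωB97M-V/def2-TZVP//B3LYP-D3(BJ)/def2-SVP in the gas phase. The blind forecast of 26.5 kcal/mol for the barrier in free energy (low modes after Grimme, 1 atm) above the complex of the two partners at ωB97M-V/def2-TZVP//B3LYP-D3(BJ)/def2-SVP in the gas phase was 1.7 kcal/mol too high, which counts as a hit.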